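`C/[CH:10]=[CH:6]\Cl.C[C:4](=[O:7])[O:9][OH:8]>>C[C@H:10]1[C@@H:6](Cl)[O:8]1.C[C:4]([OH:7])=[O:9]`

`C/[CH:10]=[CH:6]\CO.C[C:4](=[O:7])[O:9][OH:8]>>C[C@H:10]1[C@@H:6](CO)[O:8]1.C[C:4]([OH:7])=[O:9]`

One class holds both reactions shown: taken from left to right as drawn, either one is an epoxidation of an alkene by a peracid (the Prilezhaev reaction).

In both the chloro member and the hydroxymethyl member, peracetic acid stands on the left-hand side and acetic acid on the right-hand side. Beside the peracetic acid on the left stands an alkene in which C10, bearing a methyl group, is doubly bonded to C6. Beside the acetic acid on the right stands an epoxide, whose ring consists of C10, C6 and O8. The right-hand side of each reaction has three bonds that its left-hand side lacks: C10-O8, C6-O8 and H8-O7. Two bonds of the left-hand side are gone: O8-H8 and O8-O9. C10-C6 drops to a single bond, O9-C4 rises to a double bond, and C4-O7 drops to a single bond. The one group that is changed is the chloro group of the chloro member, which is the hydroxymethyl group in the hydroxymethyl member. On the left-hand side it sits on C6, an alkene carbon whose bonds change. On the right-hand side it sits on that same atom, now a ring carbon bonded to O8. The chlorine atom is bound directly to C6; the hydroxymethyl group is bound to C6 through its methylene carbon.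

For both members the reaction energy is taken between the separate, relaxed molecules of the two sides, right-hand side less left-hand side; a difference of 1.0 kcal/mol or less is too close to call; above that, the lower reaction energy is the more negative or less positive one; reactants and products keep the structures optimised at B3LYP-D3(BJ)/def2-SVP, at whichever level their energy is computed; the four reaction energies are electronic energies, computed for the gas phase.

The chloro member's reaction energy at M06-2X/def2-TZVP amounts to -53.5 kcal/mol, the hydroxymethyl member's to -57.6 kcal/mol, so that the hydroxymethyl member lies 4.1 kcal/mol lower.

At ωB97M-V/def2-TZVP, -50.7 kcal/mol is computed as the reaction energy of the chloro member, -54.5 kcal/mol as that of the hydroxymethyl member; the difference comes to 3.8 kcal/mol, and the lower value belongs to the hydroxymethyl member.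

Run the hydroxymethyl member's reaction forwards and the chloro member's backwards, on paper: the energy of that exchange is the hydroxymethyl member's reaction energy less the chloro member's.

From M06-2X/def2-TZVP to ωB97M-V/def2-TZVP, +2.8 kcal/mol is the shift of the chloro member's reaction energy and +3.1 kcal/mol that of the hydroxymethyl member's; the difference between the two changes by 0.3 kcal/mol, from -4.1 kcal/mol to -3.8 kcal/mol.

Within the class (570 counted pairs from 412 reactions), 0.1 kcal/mol is the median size of a difference's change, 3.1 kcal/mol that of a reaction energy's shift; in eight pairs out of ten the change is 0.4 kcal/mol or less; of 315 pairs with a lower member at M06-2X/def2-TZVP, that member is still the lower at ωB97M-V/def2-TZVP in 292, the other one in none, and the call is too close in 23; that count includes this pair.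

For a pair of the class that was not counted, take the difference at ωB97M-V/def2-TZVP to be its value at M06-2X/def2-TZVP: within 0.4 kcal/mol of that value eight times out of ten; the ranking is kept in 292 of 315 ranked pairs; for a single reaction energy the median shift is 3.1 kcal/mol, two times the difference's 0.1 kcal/mol or more; the counts compare one setting with the other and give no verdict on either level.

For this pair the rule is off by 0.3 kcal/mol, a miss within the 0.4 kcal/mol that covers eight pairs in ten; and the hydroxymethyl member keeps the lower reaction energy from M06-2X/def2-TZVP to ωB97M-V/def2-TZVP.

How often such an estimate holds was counted on some computed cases of the class; for further cases it may hold less often.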